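Look at the left-hand side of this step with me: `CC(=O)O[C@:9]1(C)[CH:1]=[CH:2][O:8]1>>CC(=O)O/[C:9](C)=[CH:1]/[CH:2]=[O:8]`. The reactant holds a four-membered ring of three carbons and one oxygen. C9 is the ring carbon that carries two groups, a methyl group and an acetoxy group, and it is bonded to O8 on one side and to C1 on the other. What sits next to C9? C1 and C2, joined by the ring's double bond, each with one hydrogen, and C2 closes back onto O8. Now read the right-hand side. O8-C9 breaks. C1-C9 rises to a double bond, O8-C2 rises to a double bond, and C2-C1 drops to a single bond. The ring is gone, and you are left with an open chain that still has the methyl and acetoxy groups on C9. As drawn, from left to right, this step is a four-electron ring opening of a 2H-oxete.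

All of that you can read off the drawing. What can you not read off? How high is the barrier, and from which point do you count it? Does the number move when you change the level of theory over fixed geometries? And where does the step end in energy?

Let us fix the terms: what follows is electronic energy at ωB97M-V/def2-TZVP on geometries from B3LYP-D3(BJ)/def2-SVP in the gas phase wherever nothing else is named, with each barrier counted from the reactant at its lowest located minimum. Counted this way, the ring opening has a barrier of 20.5 kcal/mol in electronic energy above the reactant at its lowest located minimum at ωB97M-V/def2-TZVP//B3LYP-D3(BJ)/def2-SVP in the gas phase. Is there another place to start the count? Yes, and from that start the calculation gives a barrier of 20.5 kcal/mol in electronic energy above the minimum at the reactant end of the path at ωB97M-V/def2-TZVP//B3LYP-D3(BJ)/def2-SVP in the gas phase.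

Now keep the geometries and swap the level. What do you get? The barrier in electronic energy above the reactant at its lowest located minimum in the gas phase, always with the saddle point and the minima on both sides as optimised at B3LYP-D3(BJ)/def2-SVP, comes to 16.5 kcal/mol at B3LYP-D3(BJ)/def2-SVP, 23.3 kcal/mol at M06-2X/6-311+G(d,p), 20.1 kcal/mol at ωB97X-D/6-311+G(d,p) and 20.5 kcal/mol at ωB97M-V/def2-TZVP. How large is each shift against the level that produced the geometries? In electronic energy in the gas phase, the change from B3LYP-D3(BJ)/def2-SVP to M06-2X/6-311+G(d,p)//B3LYP-D3(BJ)/def2-SVP raises the barrier, counted from the reactant at its lowest located minimum, by 6.7 kcal/mol. Turning to the second comparison, in electronic energy in the gas phase, the change from B3LYP-D3(BJ)/def2-SVP to ωB97X-D/6-311+G(d,p)//B3LYP-D3(BJ)/def2-SVP raises the barrier, counted from the reactant at its lowest located minimum, by 3.6 kcal/mol.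

Where does the step lead? The path has a reaction energy in electronic energy between the minima at the two ends of the path at B3LYP-D3(BJ)/def2-SVP in the gas phase that comes to -22.0 kcal/mol. The ring opening shows a reaction energy in electronic energy between the minima at the two ends of the path at ωB97M-V/def2-TZVP//B3LYP-D3(BJ)/def2-SVP in the gas phase that comes to -15.4 kcal/mol.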